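The forecaster's first thought, on seeing the two structures side by side, would be that several things are asked of one molecule in a single step. Let us put those things on the board ourselves. The reactant is `C[C:3](C)(C)[CH:6](C[OH:7])[C:2](O)=[O:5]` and the product is `C[C:3](C)(C)[C:2](O)([OH:5])[CH:6]1C[O:7]1`. In the reactant, C3 is the quaternary carbon of the tert-butyl group and it is bonded to C6. C6 also carries the carboxyl carbon C2 and a methylene group that bears the hydroxyl oxygen O7 with its hydrogen H7. In the product, C3 is bonded to C2, O7 is bonded to C6 in a three-membered ring, and the former H7 stands on O5. So three bonds form, C2-C3, C6-O7 and O5-H7, and two bonds break, C3-C6 and O7-H7. The reacting atoms make a ring of six at the saddle point.

Now the reasoning from the structures alone. The forecaster reasoned that a tertiary alkyl group should migrate more willingly than a primary one, but that the receiving acid carbon would be a poor acceptor for such a shift. It reasoned that the carbonyl would have to give way as the alkyl group arrives. It thought that the alcohol oxygen would be a weak nucleophile while it keeps its proton, and that the proton relay to O5 could only partly compensate. The forecaster concluded that the barrier should be very high, of the kind it would expect for a forced rearrangement that gives up a strong carbon-carbon bond and a carbonyl at once. The forecaster judged that the product should be less stable than the reactant, since an acid is traded for a small ring and a geminal diol, and that the transition state should therefore be late. It pictured C3-C6 as well stretched, with C3 expected to bridge between C6 and C2. It pictured O7-H7 as lengthened too, with the proton expected closer to O5.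

We turn to the geometry at the saddle point. The calculation gives C2-C3 at 1.78 Å and C6-O7 at 2.01 Å and O5-H7 at 1.62 Å and C3-C6 at 2.43 Å and O7-H7 at 1.04 Å at the transition state. The forecast that the proton would be closer to O5 does not hold: it is still closer to O7. For the electronic side we need a convention: the bond orders are of Wiberg's kind, in the IAO basis and the charges are IAO charges, at B3LYP-D3(BJ)/def2-SVP on the data set's geometries. On the migrating carbon, C3-C6 stands at 82% of its change in bond order at the transition state, and C2-C3 stands at 67% of its change in bond order. On the ring closure, C6-O7 stands at 35% of its change in bond order. The proton is the next thing to ask about, and there O7-H7 and O5-H7 are about equally far along at the transition state. Across the set, on average the several forming and breaking bonds stand at 45% of their change in bond order at the transition state.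

Then the energies, and we fix what we mean by them: energies are given in electronic energy at B3LYP-D3/TZVP in the gas phase, unless something else is named, and a barrier is counted from the reactant as the data set optimised it on its own. The energies are the RGD1 data set's own, at B3LYP-D3/TZVP; the set assigned the saddle point to this reaction with a trained classifier and reports no path followed from it at a DFT level; bond orders and charges are ours, at B3LYP-D3(BJ)/def2-SVP on the data set's geometries. The calculation gives a barrier in electronic energy at B3LYP-D3/TZVP in the gas phase (above the reactant as the data set optimised it on its own) that comes to 89.8 kcal/mol. For the two sides it gives a reaction energy of 38.8 kcal/mol in electronic energy at B3LYP-D3/TZVP in the gas phase (between the molecules of the two sides, each as the data set optimised it on its own). For the way back it gives a reverse barrier in electronic energy at B3LYP-D3/TZVP in the gas phase (above the product as the data set optimised it on its own) that comes to 51.0 kcal/mol.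

Now we go through the items one by one. On the barrier: the blind forecast of 80.0 kcal/mol for the barrier in electronic energy at B3LYP-D3/TZVP in the gas phase (above the reactant as the data set optimised it on its own) lies 9.8 kcal/mol under the calculated value. On the carbon-carbon bond that breaks: the blind forecast of 2.30 Å for C3-C6 at the transition state is 0.13 Å shorter than the calculated value and counts as a hit. On the bond from O7 to the proton: the forecast of 1.30 Å for O7-H7 is 0.26 Å longer than the calculated value. On the position of the saddle point: the blind forecast that the transition state would be late does not hold: the saddle point is central.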